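Reacting atoms and what sits on them, read off `COC(=O)[N-:8][N+:5](C)=[CH2:9].C[C:4]#[C:3]CC#N>>COC(=O)[N:8]1[N:5](C)[CH2:9][C:4](C)=[C:3]1CC#N`: an ester group on N8, a methyl group on N5, two hydrogens on C9, a methyl group on C4, a cyanomethyl group on C3. As drawn, from left to right, this step is a 1,3-dipolar cycloaddition of an azomethine imine to an alkyne. In `[CH2:9]=[N+:5](C)[N-:8]C(=O)OC` a chain of three atoms runs from N8 through N5 to C9: N8 has the formal negative charge, N5 the formal positive charge, and N5 is doubly bonded to C9. In `C[C:4]#[C:3]CC#N` C4 and C3 are the two carbons of an internal triple bond. The chain's two ends bond to those two carbons: C9-C4 forms and N8-C3 forms. C9-N5 drops to a single bond, and C4-C3, triple in the alkyne, is a double bond in `COC(=O)[N:8]1[C:3](CC#N)=[C:4](C)[CH2:9][N:5]1C`. New in that product is a five-membered ring of N8, N5, C9, C4 and C3, with no formal charge left on N8 or N5; C3 now bears N8 and its cyanomethyl group, and C4 bears C9 and its methyl group. Counted from the separated molecules: electronic energies, gas phase, geometries from B3LYP-D3(BJ)/def2-SVP throughout. Between M06-2X/def2-TZVP and ωB97M-V/def2-TZVP this step's barrier moves by -1.6 kcal/mol: from 9.7 kcal/mol to 8.1 kcal/mol. Computed alike, 392 steps of its class show a median move of -1.1 kcal/mol; eight of ten of those steps lie between -1.6 kcal/mol and -0.5 kcal/mol: this step lies at the lower edge of that span. For a next step computed alike expect the barrier at ωB97M-V/def2-TZVP within 0.6 kcal/mol of its barrier at M06-2X/def2-TZVP plus the class's median: for eight of ten or more of the counted steps the allowance was enough. Before anything is added, this step's two barriers stand 1.6 kcal/mol apart; the sum comes to 8.6 kcal/mol with the median, 0.5 kcal/mol away: within the allowance. This step is one of the 392 steps counted.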